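`Fc1cc(F)cc([C:8]2=[CH:2][C@@H:1]3O[C@H:7]2[CH:9]=[CH:5]3)c1>>Fc1cc(F)cc([C:8]#[CH:2])c1.o1[cH:1][cH:5][cH:9][cH:7]1`

`O=[N+]([O-])c1ccc([C:8]2=[CH:2][C@@H:1]3O[C@H:7]2[CH:9]=[CH:5]3)cc1>>O=[N+]([O-])c1ccc([C:8]#[CH:2])cc1.o1[cH:1][cH:5][cH:9][cH:7]1`

Each of the two reactions drawn here, read from left to right, is a retro-Diels-Alder loss of an alkyne from a 7-oxanorbornadiene to a furan.

The single change between the two structures is the aryl group on C8: the 3,5-difluorophenyl member has a phenyl ring with fluorine on both positions meta to C8, and the 4-nitrophenyl member has a phenyl ring with a nitro group para to C8. Each reactant is a bicycle: a six-membered carbon ring of C1, C2, C8, C7, C9 and C5, with one oxygen bridging C1 and C7. That ring holds two double bonds, C8-C2 and C5-C9.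

In both reactions C1-C2 and C7-C8 break. No bond forms between atoms that were apart in the reactant, and the oxygen keeps its bonds to C1 and C7. C8-C2 rises to a triple bond. C5-C9 drops to a single bond. C1-C5 rises to a double bond, and so does C9-C7.

The aryl group sits directly on a reacting atom: C8 loses its bond to C7 and is one end of the triple bond. C2, at the other end, carries a hydrogen. The fluorines and the nitro group stand further off, out on the aryl ring.

C1, C5, C9 and C7 end up with the oxygen in furan, the same product for both members. The other product is an aryl acetylene built on C8 and C2, carrying the 3,5-difluorophenyl group in the one member and the 4-nitrophenyl group in the other.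

Either member's barrier starts from the reactant at its lowest located minimum; one set of geometries, from the gas phase, serves both media; the kind of energy and the level stay the same throughout: electronic energy, at B3LYP-D3(BJ)/def2-SVP; at 1.0 kcal/mol or less a gap counts as too close to call.

The barriers in the gas phase are 35.0 kcal/mol for the 3,5-difluorophenyl member and 33.7 kcal/mol for the 4-nitrophenyl member; the gap is 1.3 kcal/mol, and the lower barrier is the 4-nitrophenyl member's.

The 3,5-difluorophenyl member comes to a barrier of 35.9 kcal/mol in a conductor-like polarizable continuum model of acetonitrile, the 4-nitrophenyl member to one of 33.8 kcal/mol; the gap is 2.1 kcal/mol, and the lower barrier is the 4-nitrophenyl member's.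

From the gas phase to the conductor-like model of acetonitrile the 3,5-difluorophenyl member's barrier moves by +0.9 kcal/mol and the 4-nitrophenyl member's by +0.1 kcal/mol; the gap, the 4-nitrophenyl member's barrier less the 3,5-difluorophenyl member's, goes from -1.3 kcal/mol to -2.1 kcal/mol: a move of 0.8 kcal/mol.

Across 202 counted pairs of 157 reactions in this class, by size, the median move is 0.2 kcal/mol for a barrier and 0.3 kcal/mol for a gap, and eight gaps of ten move by 0.5 kcal/mol or less; of the 95 pairs whose gap is called in the gas phase, the order in the conductor-like model of acetonitrile is the same in 90, the reverse in none and too close to call in 5; this pair is among those counted.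

Where a further pair of the class comes in, what the gap is in the gas phase serves as the estimate in the conductor-like model of acetonitrile, and eight of ten stay within 0.5 kcal/mol of that; the barriers themselves move no further in this class: 0.2 kcal/mol in the median against 0.3 kcal/mol; these numbers are on the change of medium alone, not on how true the continuum model is.

With 0.8 kcal/mol, the move of this pair's gap lies beyond the allowance of 0.5 kcal/mol; the pair's order holds: the 4-nitrophenyl member has the lower barrier in the gas phase and in the conductor-like model of acetonitrile.

How often such an estimate holds was counted on some computed cases of the class; for further cases it may hold less often.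

Outside that comparison, on the same geometries, the more reliable ωB97M-V/def2-TZVP gives gas-phase barriers of 41.5 kcal/mol for the 3,5-difluorophenyl member and 42.0 kcal/mol for the 4-nitrophenyl member. By those values the two barriers are too close to rank. In acetonitrile, by the same solvent shifts as above, they become 42.4 kcal/mol for the 3,5-difluorophenyl member and 42.1 kcal/mol for the 4-nitrophenyl member, so there the two barriers are too close to rank.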